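What has to be made and what has to be broken in `Cn1c2CC[C@]3(O)[C@@H](c4ccccc43)c2c2[c:6]c(ccc21)OC[CH:8]=[CH2:1]>>c12OC[C@H:8]([CH2:1])[c:6]2c2c3c(CC[C@]4(c5ccccc5[C@@H]34)O)n(C)c2cc1`? One bond forms, C8-C6, and the drawn structures mark none as breaking; C1-C8 falls to a single bond. What happens here is an attack of an aryl radical on an allyl group that closes a five-membered ring.

What sits on these atoms? C6 is the carbon of the benzene ring that carries the radical in the reactant, and its neighbour in that ring carries the oxygen holding the allyl group. C8 is the inner carbon of the allyl group, joined to the methylene next to that oxygen, and C1 is the terminal methylene. In the product, C1 is drawn as the radical centre.

Two things need to be known here. How close do C8 and C6 stand at the transition state, and what has become of the double bond C1-C8 there? The optimised transition state has C8-C6 at 2.31 Å in the transition structure and C1-C8 measuring 1.34 Å in the transition structure. The calculation also has C1-C8 of length 1.32 Å at the reactant end of the path. For the finished bonds, the structure shows C8-C6 at 1.52 Å at the product end and C1-C8 measuring 1.48 Å at the end of the path.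

How large is the barrier, then, and where does the step finish? For what comes next, counting starts at the path's first minimum, with gas-phase electronic energy. Both energies and geometries are those of the neural network potential OrbMol v2. The computation gives a barrier of 2.1 kcal/mol. The balance of the step is a reaction energy of -34.3 kcal/mol, between the minima at either end. The path began from a single starting conformer. The potential approximates ωB97M-V with def2-TZVPD.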